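`N#Cc1ccc([C@@H:9]2[CH:6]=[CH:1][CH2:5][C:3](=O)[O:7]2)cc1>>N#Cc1ccc(/[CH:9]=[CH:6]/[CH:1]=[CH2:5])cc1.O=[C:3]=[O:7]`

`O=C(C(F)(F)F)[C@H:9]1[CH:6]=[CH:1][CH2:5][C:3](=O)[O:7]1>>O=[C:3]=[O:7].O=C(C(F)(F)F)/[CH:9]=[CH:6]/[CH:1]=[CH2:5]`

The two reactions shown share their class: either one, taken from left to right as drawn, is a retro-hetero-Diels-Alder loss of carbon dioxide from a 3,6-dihydro-2-pyranone to a diene.

One group separates the two structures: the 4-cyanophenyl member carries a 4-cyanophenyl group on C9, and the trifluoroacetyl member carries a trifluoroacetyl group there. Each left-hand side is a single molecule, a six-membered ring with an ester group built into it and one carbon-carbon double bond. Going round that ring by label gives C9, C6, C1, C5, C3 and O7, with O7 joined back to C9; C3 bears the carbonyl oxygen, and C1-C6 is the ring's double bond. Each right-hand side is two molecules: an open-chain diene running C9, C6, C1, C5, and carbon dioxide, made up of C3, O7 and the carbonyl oxygen. C5-C3 breaks and C9-O7 breaks. C5-C1, C6-C9 and O7-C3 each rise to a double bond, and C1-C6 drops to a single bond. C9 is a stereocentre on the left-hand side; on the right-hand side it is a diene end, with C6-C9 drawn trans. In both members the changed group stands directly on C9, an atom whose bonds change, on either side of the reaction. In the 4-cyanophenyl member a ring carbon of the benzene ring is the atom bonded to C9, with the cyano group beyond it at the opposite ring carbon. In the trifluoroacetyl member a ketone carbonyl carbon is the atom bonded to C9, with the trifluoromethyl group beyond it on that carbon.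

What is compared throughout is the electronic reaction energy at B3LYP-D3(BJ)/def2-SVP; for both members the reaction energy is taken between the separate, relaxed molecules of the two sides, right-hand side less left-hand side; in the solvent model no structure is relaxed again: reactants and products stand as optimised in the gas phase; two reaction energies within 1.0 kcal/mol of each other are too close to call; otherwise the more negative one is named as the lower.

For the reaction energy in the gas phase the calculation returns -4.7 kcal/mol for the 4-cyanophenyl member and -5.4 kcal/mol for the trifluoroacetyl member: a difference of 0.7 kcal/mol, too close to call.

The 4-cyanophenyl member has a reaction energy of -1.5 kcal/mol in a conductor-like polarizable continuum model of acetonitrile, the trifluoroacetyl member one of -3.5 kcal/mol; the two differ by 2.0 kcal/mol, with the trifluoroacetyl member the lower.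

The trifluoroacetyl member's reaction energy less the 4-cyanophenyl member's equals the energy of an exchange on paper, in which the trifluoroacetyl member's reaction runs forwards and the 4-cyanophenyl member's backwards.

On going from the gas phase to the conductor-like model of acetonitrile the reaction energy of the 4-cyanophenyl member shifts by +3.2 kcal/mol, the one of the trifluoroacetyl member by +1.9 kcal/mol; with its sign, the difference is -0.7 kcal/mol before and -2.0 kcal/mol after the change, 1.3 kcal/mol apart.

The count for this class covers 300 pairs built from 247 reactions: by size, reaction energies shift by 3.2 kcal/mol in the median and differences change by 0.5 kcal/mol; eight in ten differences change by no more than 1.0 kcal/mol; a lower member can be named in the gas phase in 215 pairs: in the conductor-like model of acetonitrile the same member is lower in 198, the other in 1, and the call is too close in 16; this pair was itself counted.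

Looking ahead to the next pair of this class, the difference in the gas phase is kept as the estimate in the conductor-like model of acetonitrile, with 1.0 kcal/mol either way covering eight cases out of ten; the lower member stays the lower in 198 of 215 pairs that can be ranked; the 0.5 kcal/mol of a difference compares with 3.2 kcal/mol for a reaction energy on its own: at least double; whether the continuum model is right in itself, these counts do not say.

Carried over unchanged, this pair's difference would be off by 1.3 kcal/mol, outside the 1.0 kcal/mol allowed; no ranking can be given in the gas phase; in the conductor-like model of acetonitrile the trifluoroacetyl member is the lower.

How often such an estimate holds was counted on some computed cases of the class; for further cases it may hold less often.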